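Student: How high is the barrier for `CN(C)C(=O)[C:9]1([S@:5](C)=[O:8])CC[CH2:1]1>>CN(C)C(=O)[C:9]1=[CH:1]CC1.C[S:5][OH:8]`, and how much does that number depend on the level of theory?

Tutor: Look at the bonds that have to change: H1-O8 forms, H1-C1 breaks and C9-S5 breaks, while C1-C9 rises to a double bond and S5-O8 drops to a single bond. Now read the structures. C9 is a ring carbon that carries two groups, the dimethylamide group and S5, which bears a methyl group and O8. C1 is its neighbour in the ring and carries H1. The reactant has a four-membered ring of carbon atoms, and the ring product keeps a four-membered ring. S5 leaves C9, taking its methyl group and O8 along, and H1 goes to O8. So the single reactant gives two molecules.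

As drawn, from left to right, this step is a sulfoxide syn elimination.

That leaves three open questions. How high does the saddle point of this step lie above the reactant? What does the reaction energy come to? And how far do those two numbers differ when the basis set changes, or when functional and basis set change at once?

The saddle point and the minima on both sides were optimised at B3LYP-D3(BJ)/def2-SVP, and each other level below is a single point on those geometries. The level is B3LYP-D3(BJ)/def2-SVP in the gas phase, the energies are given in electronic energy and a barrier is counted from the reactant at its lowest located minimum, unless something else is named.

Begin with the geometries' own level. The calculation arrives at a barrier of 24.8 kcal/mol in electronic energy above the reactant at its lowest located minimum at B3LYP-D3(BJ)/def2-SVP in the gas phase. Alongside it stands a 19.9 kcal/mol reaction energy in electronic energy between the separate, relaxed molecules of the two sides at B3LYP-D3(BJ)/def2-SVP in the gas phase.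

Now let the basis set change and keep everything else. The single points yield a barrier of 31.3 kcal/mol in electronic energy above the reactant at its lowest located minimum at B3LYP-D3(BJ)/def2-TZVP//B3LYP-D3(BJ)/def2-SVP in the gas phase. For the two sides of the reaction they yield a 24.0 kcal/mol reaction energy in electronic energy between the separate, relaxed molecules of the two sides at B3LYP-D3(BJ)/def2-TZVP//B3LYP-D3(BJ)/def2-SVP in the gas phase. In electronic energy in the gas phase, the change from B3LYP-D3(BJ)/def2-SVP to B3LYP-D3(BJ)/def2-TZVP//B3LYP-D3(BJ)/def2-SVP raises the barrier, counted from the reactant at its lowest located minimum, by 6.5 kcal/mol.

Then change functional and basis set at once. These single points come to a barrier of 32.8 kcal/mol in electronic energy above the reactant at its lowest located minimum at ωB97X-D/6-311+G(d,p)//B3LYP-D3(BJ)/def2-SVP in the gas phase. For the two sides of the reaction they come to a 17.8 kcal/mol reaction energy in electronic energy between the separate, relaxed molecules of the two sides at ωB97X-D/6-311+G(d,p)//B3LYP-D3(BJ)/def2-SVP in the gas phase. In electronic energy in the gas phase, the change from B3LYP-D3(BJ)/def2-SVP to ωB97X-D/6-311+G(d,p)//B3LYP-D3(BJ)/def2-SVP raises the barrier, counted from the reactant at its lowest located minimum, by 8.0 kcal/mol. Outside that comparison, ωB97M-V/def2-TZVP, which benchmarks usually find more accurate, gives this step a barrier of 38.2 kcal/mol and a reaction energy of +25.2 kcal/mol on the same geometries.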